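The bonds to be made and broken are read from the reaction as drawn: `C[C:4](Cl)=[C:6]=O.CC(C)C=[C:9]=[O:8]>>CC(C)/C=[C:9]1\[C@:4](C)(Cl)[C:6](=O)[O:8]1`. Two bonds form, C4-C9 and C6-O8. No bond breaks: C4-C6 drops to a single bond, and C9-O8 drops to a single bond. Both reactants are ketenes, and each has a central carbon that carries two double bonds, one to oxygen and one to a neighbouring carbon. In the chlorinated ketene the central carbon is C6, and its neighbour C4 bears a methyl group and a chlorine atom. In the isopropyl ketene the central carbon is C9, its oxygen is O8, and the neighbouring carbon bears one hydrogen and the isopropyl group.

The atoms can now be followed one at a time. C4 begins with a double bond to C6 and ends with four single bonds: to the methyl carbon, the chlorine, C6 and C9. C9 keeps its double bond to the carbon bearing the isopropyl group and exchanges its double bond to O8 for single bonds to O8 and C4. C6 keeps its double bond to the oxygen it carries in the reactant and gains single bonds to C4 and O8 in place of its double bond to C4. O8 starts as a terminal oxygen and ends as a ring oxygen with two single bonds.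

The product therefore contains a four-membered ring, running from C4 to C6 to O8 to C9 and back to C4. C6 is the carbonyl carbon of a beta-lactone whose ring oxygen is O8, and C9 carries a double bond outside the ring. C4 is a stereocentre with four different groups, and the structure is drawn with one configuration there and one geometry at the ring-external double bond. Every atom of both reactants stays in the product.

Each number in a solvent rests on single points at the gas-phase geometries, in electronic energy at B3LYP-D3(BJ)/def2-SVP, and is set against the gas phase; the barrier is counted from the complex of the two partners; up to 0.5 kcal/mol counts as about the same. The calculation arrives at a barrier of 25.5 kcal/mol in the gas phase. The conductor-like model lowers the barrier by 1.1 kcal/mol in acetonitrile and lowers it by 0.6 kcal/mol in toluene. SMD lowers the barrier by 1.0 kcal/mol in acetonitrile and lowers it by 0.5 kcal/mol in toluene: the second counts as about the same as in the gas phase. Which of the two continuum models is used, the conductor-like one or SMD, moves the barrier by no more than 0.5 kcal/mol for either solvent. Charges are IAO charges. The labelled atoms are C4, the carbon bearing the methyl group and the chlorine, C6, the central carbon of the chlorinated ketene, C9, the central carbon of the isopropyl ketene, and O8, the oxygen on C9; at these atoms C4-C9 and C6-O8 form, while C4-C6 and C9-O8 drop to single bonds. The labelled atoms bear about as much charge, whatever its sign, at the transition state as at the reactant end of the path. Of every 100 steps computed alike whose labelled atoms bear about as much charge, signs aside, at the transition state, acetonitrile in the conductor-like model lowers the barrier in 48, leaves it about the same in 35 and raises it in 17: this step is one of the 48 with the lower barrier; in SMD acetonitrile lowers this step's barrier.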